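How high is the barrier for this step, `C[c:4]1[n:8][n:9][n:1](-c2ccc(-c3ccc(F)cc3)cc2)[n:7]1>>C[C:4]#[N+:7][N-:1]c1ccc(-c2ccc(F)cc2)cc1.[N:8]#[N:9]`, and what does its transition state look like?

Let us begin with a forecaster who had what you have now. It could see the structures and the two bonds that break, and it knew the level, the medium and what was being asked. It could see no number from the calculation: no energy, no length, no bond order.

Read the drawing as it did. The reactant has a five-membered ring made of C4, N8, N9, N1 and N7. C4 carries a methyl group. N1 carries a biphenyl group with a fluorine at the far para position. C4-N8 and N1-N9 break, so N8 and N9 leave as dinitrogen, and C4, N7 and N1 remain as an open chain of three atoms.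

As drawn, from left to right, this step is a loss of dinitrogen from a 2,5-disubstituted tetrazole to a nitrile imine.

From these structures the forecaster pictured the ring as a stable one that would resist opening. It thought the nitrile imine would be a high-energy dipole. It reasoned that the triple bond of dinitrogen would be the only real compensation. The forecaster concluded that the step should be uphill and that the barrier should stand above that reaction energy. It thought the methyl group on C4 would do little. It expected the biaryl group on N1 to lower the barrier only slightly, since that group would be twisted relative to the forming dipole.

From the uphill step the forecaster inferred that the transition state should resemble the products. It argued that both breaking bonds would already be long and that the transition state should count as late. It expected C4-N8 to be the longer of the two, since N8 was about to become part of dinitrogen. It argued that N1-N9 should stay the shorter one, since N1 would be stabilized by the aryl group and would keep more conjugation.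

Now for the calculation. Energies are given in electronic energy at PBE0-D3(BJ)/def2-TZVP//B3LYP-D3(BJ)/def2-SVP in the gas phase, unless something else is named, and a barrier is counted from the reactant at its lowest located minimum.

Over the whole step the calculation arrives at a reaction energy in electronic energy between the separate, relaxed molecules of the two sides at PBE0-D3(BJ)/def2-TZVP//B3LYP-D3(BJ)/def2-SVP in the gas phase that comes to 26.9 kcal/mol.

Next comes the climb to the saddle point, your main question. With the saddle point and the minima on both sides kept as optimised at B3LYP-D3(BJ)/def2-SVP, the barrier in electronic energy above the reactant at its lowest located minimum in the gas phase comes to 39.0 kcal/mol at B3LYP-D3(BJ)/def2-SVP, 38.3 kcal/mol at B3LYP/6-31G(d), 38.4 kcal/mol at B3LYP-D3(BJ)/6-31G(d), 44.8 kcal/mol at M06-2X/6-311+G(d,p) and 45.2 kcal/mol at PBE0-D3(BJ)/def2-TZVP. The blind forecast of 42.0 kcal/mol for the barrier in electronic energy above the reactant at its lowest located minimum at PBE0-D3(BJ)/def2-TZVP//B3LYP-D3(BJ)/def2-SVP in the gas phase came out 3.2 kcal/mol too low.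

Does a continuum around the molecule alter this climb? Two models and two media answer that. Going from the gas phase to a conductor-like polarizable continuum model of toluene at B3LYP-D3(BJ)/def2-SVP, in electronic energy, moves the barrier, counted from the reactant at its lowest located minimum, by 0.6 kcal/mol, which counts as about the same. Then, going from the gas phase to the SMD (solvation model based on density) continuum model of toluene at B3LYP-D3(BJ)/def2-SVP, in electronic energy, raises the barrier, counted from the reactant at its lowest located minimum, by 1.3 kcal/mol. For the polar medium, going from the gas phase to a conductor-like polarizable continuum model of acetonitrile at B3LYP-D3(BJ)/def2-SVP, in electronic energy, moves the barrier, counted from the reactant at its lowest located minimum, by 1.0 kcal/mol, which counts as about the same. Finally, going from the gas phase to the SMD (solvation model based on density) continuum model of acetonitrile at B3LYP-D3(BJ)/def2-SVP, in electronic energy, raises the barrier, counted from the reactant at its lowest located minimum, by 1.7 kcal/mol.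

Turn now to the ring itself, starting on the carbon side. The path opens with C4-N8 measuring 1.36 Å at the reactant end of the path and then reaches C4-N8 measuring 1.78 Å at the transition state. The forecast of 2.05 Å for C4-N8 came out 0.27 Å too long.

At N1 the optimised structures give N1-N9 measuring 1.33 Å at the reactant end of the path and then N1-N9 measuring 2.19 Å at the transition state. The forecast of 1.95 Å for N1-N9 came out 0.24 Å too short.

Lengths are one measure, and the electrons give another. By bond order is meant the Wiberg bond order in the IAO basis, by charge the IAO charge, at B3LYP-D3(BJ)/def2-SVP. The saddle point carries a C4-N8 bond order of 0.54 at the transition state and an N1-N9 bond order of 0.30. The atoms of the remaining chain show a C4-N7 bond order of 1.90, and the departing pair shows an N9-N8 bond order of 2.52.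

Charges can be read atom by atom. N1 carries 0.15 e on N1 at the reactant end of the path and then -0.18 e on N1 at the transition state. N8 has -0.21 e on N8 at the reactant end of the path and then -0.05 e on N8 at the transition state. Its partner N9 has -0.10 e on N9 at the reactant end of the path and then -0.04 e on N9 at the transition state.

What remains is the look of the transition state. Along the path the bonds change in one stage. Along the path N1-N9 changes before C4-N8. C4-N8 has covered 60% of the way to its product bond order at the transition state. N1-N9 has covered 76% of the way to its product bond order. On average the two breaking bonds stand at 68% of their change in bond order. The blind forecast that the transition state would be late holds: this is a late transition state. This step's reaction energy is better taken from ωB97M-V/def2-TZVP, which on the same geometries gives +22.5 kcal/mol. ωB97M-V/def2-TZVP also gives this step a barrier of 46.8 kcal/mol, though it may overshoot there.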